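`FC(F)(F)[C:1]#[N+:3][S-:7].CC(C)(C)[C:4]#[CH:5]`

A trifluoromethyl group sits on C1, the carbon end of the chain C1-N3-S7. On the alkyne, a tert-butyl group sits on C4, and C5 carries a single hydrogen. The step as drawn is `FC(F)(F)[C:1]#[N+:3][S-:7].CC(C)(C)[C:4]#[CH:5]>>CC(C)(C)[c:4]1[c:1](C(F)(F)F)[n:3][s:7][cH:5]1`. Two bonds form, C1-C4 and S7-C5, and the two groups end up on neighbouring ring atoms. The product is a five-membered ring. The step drawn here, read from left to right, is a 1,3-dipolar cycloaddition of a nitrile sulfide to an alkyne.

How high should the climb be, judging from these structures alone? The forecaster reasoned that the trifluoromethyl group would make the dipole a more electrophilic partner. It judged the alkyne electron-neutral and the orbital match decent. The forecaster argued that the groups on C1 and C4 would brush against each other in the transition state and add to the barrier. The intrinsic reactivity of a high-energy dipole should offset that penalty.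

How far down should the step go? The forecaster expected a fragile sulfur-nitrogen pi system and an alkyne pi bond to be traded for two new sigma bonds and a heterocycle. It reasoned that the weakness of the starting dipole would add to the gain. The adjacent groups should trim that gain only slightly.

Now the computed height. What follows is electronic energy at ωB97M-V/def2-TZVP on geometries from B3LYP-D3(BJ)/def2-SVP in the gas phase wherever nothing else is named, with each barrier counted from the separated molecules. The calculation gives the step a 10.9 kcal/mol barrier in electronic energy above the separated molecules at ωB97M-V/def2-TZVP//B3LYP-D3(BJ)/def2-SVP in the gas phase. The blind forecast of 13.0 kcal/mol for the barrier in electronic energy above the separated molecules at ωB97M-V/def2-TZVP//B3LYP-D3(BJ)/def2-SVP in the gas phase came out 2.1 kcal/mol too high.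

What happens to this height as the kind of energy changes? The first correction brings an 11.7 kcal/mol barrier in electronic energy with zero-point energy above the separated molecules at ωB97M-V/def2-TZVP//B3LYP-D3(BJ)/def2-SVP in the gas phase. The next entry on the ladder is an 11.3 kcal/mol barrier in enthalpy above the separated molecules at ωB97M-V/def2-TZVP//B3LYP-D3(BJ)/def2-SVP in the gas phase. The next quantity is the difference between the saddle point and the starting state that enters the rate constant of transition state theory. The computed saddle point stands at a 23.9 kcal/mol barrier in free energy (harmonic, 1 atm) above the separated molecules at ωB97M-V/def2-TZVP//B3LYP-D3(BJ)/def2-SVP in the gas phase. A separate treatment of the low modes yields a 24.2 kcal/mol barrier in free energy (low modes after Grimme, 1 atm) above the separated molecules at ωB97M-V/def2-TZVP//B3LYP-D3(BJ)/def2-SVP in the gas phase. The change of standard state leads to a 22.0 kcal/mol barrier in free energy (harmonic, 1 M) above the separated molecules at ωB97M-V/def2-TZVP//B3LYP-D3(BJ)/def2-SVP in the gas phase, and its counterpart is a 22.3 kcal/mol barrier in free energy (low modes after Grimme, 1 M) above the separated molecules at ωB97M-V/def2-TZVP//B3LYP-D3(BJ)/def2-SVP in the gas phase.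

From where is the climb counted? The two partners also form a complex, a minimum at the reactant end of the path, and this second starting point gives a 15.4 kcal/mol barrier in electronic energy above the complex of the two partners at ωB97M-V/def2-TZVP//B3LYP-D3(BJ)/def2-SVP in the gas phase. The calculation also has an 18.9 kcal/mol barrier in free energy (harmonic, 1 M) above the complex of the two partners at ωB97M-V/def2-TZVP//B3LYP-D3(BJ)/def2-SVP in the gas phase.

Where does the step lead?

The path ends with a -89.7 kcal/mol reaction energy in electronic energy between the minima at the two ends of the path at ωB97M-V/def2-TZVP//B3LYP-D3(BJ)/def2-SVP in the gas phase. It also carries a -80.9 kcal/mol reaction energy in electronic energy between the minima at the two ends of the path at B3LYP-D3(BJ)/def2-SVP in the gas phase. The two sides show a -94.2 kcal/mol reaction energy in electronic energy between the separate, relaxed molecules of the two sides at ωB97M-V/def2-TZVP//B3LYP-D3(BJ)/def2-SVP in the gas phase. The blind forecast of -76.0 kcal/mol for the reaction energy in electronic energy between the separate, relaxed molecules of the two sides at ωB97M-V/def2-TZVP//B3LYP-D3(BJ)/def2-SVP in the gas phase came out 18.2 kcal/mol too high.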